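`CC[C:6](C(=O)OC)=[N+:7]=[N-:5].CS[C:3]#[CH:8]>>CC[C@@:6]1(C(=O)OC)[N:7]=[N:5][CH:8]=[C:3]1SC` is the methylthio member and `CC[C:6](C(=O)OC)=[N+:7]=[N-:5].C[C:3]#[CH:8]>>CC[C@@:6]1(C(=O)OC)[N:7]=[N:5][CH:8]=[C:3]1C` the methyl member. The two reactions shown share their class: either one, taken from left to right as drawn, is a 1,3-dipolar cycloaddition of a diazo compound to an alkyne.

Same in both reactions: the diazo compound `CC[C:6](=[N+:7]=[N-:5])C(=O)OC` on the left-hand side, and the alkyne end C8, which carries one hydrogen. In the diazo compound, C6 bears an ethyl group and a methyl ester group and is double-bonded to N7, which is double-bonded to N5; N7 has the formal plus charge, N5 the formal minus. The other molecule on the left is `[CH:8]#[C:3]SC` in the methylthio member and `[CH:8]#[C:3]C` in the methyl member. The right-hand side of each is a single molecule, `CC[C@@:6]1(C(=O)OC)[N:7]=[N:5][CH:8]=[C:3]1SC` for the methylthio member and `CC[C@@:6]1(C(=O)OC)[N:7]=[N:5][CH:8]=[C:3]1C` for the methyl member, with a five-membered ring of C6, N7, N5, C8 and C3. Two bonds are new there in both reactions: C6-C3 and N5-C8. C6-N7 drops to a single bond. The triple bond C3-C8 stands as a double bond on the right-hand side. The formal charges on N7 and N5 are gone. The one changed group sits on C3: a methylthio group, bonded through sulfur, in the methylthio member, and a methyl group in the methyl member. On the left-hand side it is on an alkyne carbon, on the right-hand side on a ring carbon, and on both sides directly on an atom whose bonds change.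

Lower means more negative or less positive, and a lower member is named only where the two differ by more than 1.0 kcal/mol; a reaction energy is, for both members, the difference between the separate, relaxed molecules of the two sides, left-hand side subtracted from right-hand side; only the medium changes; the reaction energies stay electronic and at B3LYP-D3(BJ)/def2-SVP; the same structures, those optimised in the gas phase, are used in both media. Taken in the gas phase, the reaction energy is -49.8 kcal/mol in the methylthio member's case and -45.4 kcal/mol in the methyl member's: a difference of 4.4 kcal/mol, and the methylthio member lies lower. In a conductor-like polarizable continuum model of toluene the reaction energy of the methylthio member is -50.5 kcal/mol and that of the methyl member -45.9 kcal/mol, so that the methylthio member lies 4.6 kcal/mol lower. Subtracting the methylthio member's reaction energy from the methyl member's gives the energy of a formal exchange: the methyl member's reaction forwards, the methylthio member's backwards. The methylthio member's reaction energy shifts by -0.7 kcal/mol between the gas phase and the conductor-like model of toluene; the methyl member's shifts by -0.5 kcal/mol: the difference goes from +4.4 kcal/mol to +4.6 kcal/mol, a change of 0.2 kcal/mol. For 566 counted pairs from 491 reactions of the class, the median sizes are 0.5 kcal/mol for the shift of a reaction energy and 0.3 kcal/mol for the change of a difference; in eight pairs out of ten the change stays at 0.8 kcal/mol or less; for the 448 pairs that can be ranked in the gas phase, the ranking in the conductor-like model of toluene is the same in 416, reversed in none and too close to call in 32; this pair was itself counted for the class. On a further pair from this class, the difference in the gas phase is kept as the estimate in the conductor-like model of toluene, with 0.8 kcal/mol either way covering eight cases out of ten; of the 448 ranked pairs the ranking survives in 416; a difference changes by 0.3 kcal/mol in the median, a reaction energy on its own shifts by 0.5 kcal/mol: more, though not twice as much; the 0.8 kcal/mol reflects how the differences scatter, not how accurate the continuum model is. Held against that rule, this pair's difference changes by 0.2 kcal/mol, within the rule's 0.8 kcal/mol; the ranking is the same both times: the methylthio member lies lower in the gas phase and in the conductor-like model of toluene.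

How often such an estimate holds was counted on some computed cases of the class; for further cases it may hold less often.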